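How close can someone come to this barrier and this transition state with only the drawn structures to go on?

Let us take it patiently, beginning with what the forecaster could see and what it could not. It could see the molecules and the bonds that change, and it could see no number of the calculation. The step is drawn as `O=c1o[cH:8][c:9](-c2ccccc2)[cH:3][cH:4]1.CC(=O)[C:6]#[CH:1]>>CC(=O)[C:6]1=[CH:1][C@H:4]2C(=O)O[C@@H:8]1[C:9](c1ccccc1)=[CH:3]2`. The step drawn here, read from left to right, is a Diels-Alder reaction of a 2-pyrone with an alkyne. Partner A is `O=c1[cH:4][cH:3][c:9](-c2ccccc2)[cH:8]o1`, which bears C3, C4, C8 and C9, and partner B is `[CH:1]#[C:6]C(C)=O`, which bears C1 and C6.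

Read the drawing slowly. Partner A has a six-membered ring. C8 stands next to the ring oxygen, C4 stands next to the ring carbonyl carbon, and C9 carries the phenyl group. In partner B the acetyl group stands on C6, and C1 carries a hydrogen. Two new bonds are drawn, C4-C1 and C8-C6. In the product C1-C6 and C3-C9 are drawn as double bonds.

The forecaster reasoned from these positions. The forecaster thought that C1 and C4 were the open positions, so C4-C1 should be the more advanced bond. It expected C8-C6 to trail because that bond would join the acetyl-bearing C6 to C8, the neighbour of the phenyl-bearing C9. The forecaster argued that partner A would lose part of its delocalization and that an alkyne would react less readily than the corresponding alkene. Both points should push the barrier up. It reasoned that the oxygen at C8 and the acetyl group on the alkyne would work against that push. The forecaster expected a transition state central along the path.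

Now take the geometry. The calculation finds a C4-C1 distance of 2.13 Å at the transition state. The forecast of 2.15 Å for C4-C1 is 0.02 Å longer than the calculated value and counts as a hit. At the other end of partner A one meets a C8-C6 distance of 2.29 Å. The forecast of 2.42 Å for C8-C6 is 0.13 Å longer than the calculated value and counts as a hit. Those distances can be set beside the finished bonds, with a C4-C1 distance of 1.52 Å at the product end of the path and a C8-C6 distance of 1.52 Å.

The look of the saddle point needs one measure, and here the bond orders are of Wiberg's kind, in the IAO basis and the charges are IAO charges, at B3LYP-D3(BJ)/def2-SVP. The two new bonds carry a bond order of 0.38 for C4-C1 at the transition state and a bond order of 0.29 for C8-C6. On average the two forming bonds stand at 34% of their change in bond order, with a synchronicity of 0.87 at the transition state. The blind forecast that the transition state would be central does not hold: the transition state is early.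

Which way does charge go at this point? Partner A has given up 0.09 e of charge at the transition state, and partner B has taken up 0.09 e of charge at the transition state. Turning to the orbitals of the separated partners, the gap from the HOMO of partner B to the LUMO of partner A at B3LYP-D3(BJ)/def2-SVP, 5.5 eV, is larger than the gap from the HOMO of partner A to the LUMO of partner B at B3LYP-D3(BJ)/def2-SVP, 4.6 eV.

That leaves the energies. Barriers are counted from the separated molecules; unless something else is named they are given in electronic energy, in the gas phase, at ωB97M-V/def2-TZVP//B3LYP-D3(BJ)/def2-SVP. At the saddle point, distortion and interaction can be set apart: the 18.1 kcal/mol of electronic energy to distort partner A, the 11.6 kcal/mol of electronic energy to distort partner B and the electronic interaction energy of -16.2 kcal/mol between them add up to the barrier of 13.5 kcal/mol in electronic energy above the separated molecules at B3LYP-D3(BJ)/def2-SVP in the gas phase. The whole step comes with a reaction energy of -46.7 kcal/mol in electronic energy between the separate, relaxed molecules of the two sides at ωB97M-V/def2-TZVP//B3LYP-D3(BJ)/def2-SVP in the gas phase. For the height of the barrier itself, keeping the structures of the saddle point and of the minima on both sides as B3LYP-D3(BJ)/def2-SVP gave them, the barrier in electronic energy above the separated molecules in the gas phase is 13.5 kcal/mol at B3LYP-D3(BJ)/def2-SVP, 10.7 kcal/mol at PBE0-D3(BJ)/def2-SVP, 18.7 kcal/mol at ωB97X-D/6-311+G(d,p), 20.1 kcal/mol at ωB97X-D/def2-TZVP and 17.6 kcal/mol at ωB97M-V/def2-TZVP. The blind forecast of 22.0 kcal/mol for the barrier in electronic energy above the separated molecules at ωB97M-V/def2-TZVP//B3LYP-D3(BJ)/def2-SVP in the gas phase lies 4.4 kcal/mol over the calculated value.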